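`CC(C)/[CH:7]=[S+:4]/[O-:9].C[C:1]#[C:8]c1cccnc1`

Two bonds have to be made here, C7-C8 and O9-C1, and the reaction as drawn shows which atoms they join: `CC(C)/[CH:7]=[S+:4]/[O-:9].C[C:1]#[C:8]c1cccnc1>>CC(C)[C@H:7]1[S:4][O:9][C:1](C)=[C:8]1c1cccnc1`. The step drawn here, read from left to right, is a 1,3-dipolar cycloaddition of a sulfine (a thiocarbonyl oxide) to an alkyne. In the sulfine, `CC(C)/[CH:7]=[S+:4]/[O-:9]`, C7 carries the isopropyl group and one hydrogen and is joined by a double bond to S4, which bears the positive formal charge; O9, bonded to S4, bears the negative one. In the alkyne, `C[C:1]#[C:8]c1cccnc1`, C1 carries a methyl group, C8 carries the pyridine ring, and a triple bond joins the two carbons.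

Nothing has to be broken outright. C7-S4 drops to a single bond, and C8-C1, a triple bond as drawn, drops to a double bond. S4-O9 is drawn as a single bond on both sides of the arrow, and the formal charges are gone on the right. The product, `C[C:1]1=[C:8](c2cccnc2)[C@@H:7](C(C)C)[S:4][O:9]1`, contains a ring of five atoms, running C7, S4, O9, C1, C8 and back to C7. The isopropyl group stays on C7, the methyl group on C1 and the pyridine ring on C8. The new carbon-carbon bond links the carbon of the sulfine to the alkyne carbon that bears the pyridine ring, and the new carbon-oxygen bond links the sulfine oxygen to the alkyne carbon that bears the methyl group.

Three things are open. Where along the path does the transition state lie? How high is it? And do the two new bonds change together or one after the other?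

Two conventions come in here. Throughout, the level is B3LYP-D3(BJ)/def2-SVP in the gas phase and the energies are given in electronic energy, unless something else is named; a barrier is counted from the complex of the two partners. Likewise, by bond order is meant the Wiberg bond order in the IAO basis. Along the path the bonds change in one stage. The search starts at the transition state. The transition state comes at 38% of the stretch of the path in which the bonds change, and judged by how far the bond changes have come, the transition state is early. The atoms to look at in that structure are C7 and C8 on one side of the ring and O9 and C1 on the other: at 38% of the stretch of the path in which the bonds change the electronic energy at B3LYP-D3(BJ)/def2-SVP in the gas phase is 19.8 kcal/mol above the complex of the two partners, with C7-C8 at 2.31 Å (bond order 0.30), O9-C1 at 2.04 Å (0.34). For the height of the climb, the calculation has a barrier in electronic energy above the complex of the two partners at B3LYP-D3(BJ)/def2-SVP in the gas phase that comes to 19.8 kcal/mol. Beside it stands a barrier in electronic energy above the complex of the two partners at ωB97M-V/def2-TZVP//B3LYP-D3(BJ)/def2-SVP in the gas phase that comes to 27.6 kcal/mol.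

As for the two new bonds, at the transition state, O9-C1 and C7-C8 are about equally far along. What of the stretch as a whole? C7-C8 is half changed at 51% of the stretch of the path in which the bonds change, and O9-C1 is half changed at 50% of that stretch.

Past the transition state, the same two bonds remain the ones to watch. At 96% of the stretch of the path in which the bonds change the electronic energy at B3LYP-D3(BJ)/def2-SVP in the gas phase is 30.4 kcal/mol below the complex of the two partners, with C7-C8 at 1.61 Å (bond order 0.94), O9-C1 at 1.39 Å (1.02). At 96% of that stretch the path is not yet at its end: the energy there lies 23.9 kcal/mol above the minimum at the product end of the path. The step comes out with a reaction energy in electronic energy between the minima at the two ends of the path at B3LYP-D3(BJ)/def2-SVP in the gas phase that comes to -54.3 kcal/mol. The def2-SVP basis is too small for the bonds of oxidised sulfur. With the geometries unchanged, a better level, ωB97M-V/def2-TZVP, gives this step a reaction energy of -45.6 kcal/mol.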